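`C[C:6]#[CH:7].C1CCC([S:2][OH:5])C1>>C/[CH:6]=[CH:7]/[S@:2](C1CCCC1)=[O:5]`

`C[C:6]#[CH:7].c1cc([S:2][OH:5])ccn1>>C/[CH:6]=[CH:7]/[S@:2](c1ccncc1)=[O:5]`

The pair shown is made of two reactions of a single class: from left to right as drawn, a syn addition of a sulfenic acid to an alkyne over five centres, giving the vinyl sulfoxide each time.

The cyclopentyl member and the 4-pyridyl member differ in one group, the one bonded to S2. The cyclopentyl member carries a saturated ring of five carbon atoms, attached through one of them. The 4-pyridyl member carries a six-membered ring of five carbon atoms and one nitrogen atom, attached through the ring carbon opposite the nitrogen. The left-hand side of each reaction holds two separate molecules: propyne, with the triple bond between C6 and C7, and the sulfenic acid, in which S2 is bonded to O5 and O5 to H5. The right-hand side holds one molecule, the vinyl sulfoxide. It has two bonds that the left-hand side lacks, C6-H5 and C7-S2, and the O5-H5 bond is gone. The link between C6 and C7 is drawn double on the right-hand side, and the sulfur-oxygen bond, drawn single on the left-hand side, is drawn double there as well. On both sides the varied group stands directly on S2, an atom whose bonds change, and it is next to O5 in the acid and next to both O5 and C7 in the sulfoxide.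

For both members the reaction energy is taken between the separate, relaxed molecules of the two sides, right-hand side less left-hand side; the four reaction energies are electronic energies, computed for the gas phase; a difference of 1.0 kcal/mol or less is too close to call; above that, the lower reaction energy is the more negative or less positive one; structures are not part of the comparison: reactants and products are those optimised at B3LYP-D3(BJ)/def2-SVP for both levels.

The cyclopentyl member has a reaction energy of -27.9 kcal/mol at M06-2X/def2-TZVP, the 4-pyridyl member one of -22.9 kcal/mol, so that the cyclopentyl member lies 5.0 kcal/mol lower.

At ωB97M-V/def2-TZVP the reaction energy of the cyclopentyl member is -30.7 kcal/mol and that of the 4-pyridyl member -26.3 kcal/mol: the cyclopentyl member is lower in reaction energy by 4.4 kcal/mol.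

The difference, the 4-pyridyl member's reaction energy less the cyclopentyl member's, is what a formal exchange would cost or give: the 4-pyridyl member's reaction forwards together with the cyclopentyl member's backwards.

On going from M06-2X/def2-TZVP to ωB97M-V/def2-TZVP the reaction energy of the cyclopentyl member shifts by -2.8 kcal/mol, the one of the 4-pyridyl member by -3.4 kcal/mol; the difference reads +5.0 kcal/mol at M06-2X/def2-TZVP and +4.4 kcal/mol at ωB97M-V/def2-TZVP and so changes by 0.6 kcal/mol.

For 217 pairs from 172 reactions of the class, the median sizes are 2.9 kcal/mol for the shift of a reaction energy and 0.2 kcal/mol for the change of a difference; in eight pairs out of ten the change stays at 0.6 kcal/mol or less; a lower member is named at M06-2X/def2-TZVP in 139 pairs; at ωB97M-V/def2-TZVP that member stays lower in 132, gives way in none, and the call is too close in 7; that count includes this pair.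

Looking ahead to the next pair of this class, no correction is applied: the difference at M06-2X/def2-TZVP is taken over at ωB97M-V/def2-TZVP, and eight times out of ten that misses by 0.6 kcal/mol or less; the ranking is kept in 132 of 139 ranked pairs; one reaction energy alone shifts by 2.9 kcal/mol in the median, at least double the 0.2 kcal/mol of a difference; the accuracy of either level is not what these counts test.

In this pair the difference changes by 0.6 kcal/mol, within the rule's 0.6 kcal/mol; the ranking is the same both times: the cyclopentyl member lies lower at M06-2X/def2-TZVP and at ωB97M-V/def2-TZVP.

How often such an estimate holds was counted on some computed cases of the class; for further cases it may hold less often.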